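Look at what sits on the reacting carbon in `FC(F)(F)OC[C:9]1([F:2])[N:5]=[N:3]1>>FC(F)(F)OC[C:9][F:2].[N:5]#[N:3]`: C9 bears F2 and a methylene carbon, and that methylene carries an oxygen capped by a trifluoromethyl group. As drawn, from left to right, this step is a loss of dinitrogen from a diazirine to a carbene. The reactant `[F:2][C:9]1(COC(F)(F)F)[N:5]=[N:3]1` has a three-membered ring of C9, N5 and N3, with a double bond between the two nitrogens. C9 is the one carbon of that ring and holds both substituents, and neither nitrogen carries a substituent. Two bonds break, C9-N5 and C9-N3, each running from the ring carbon to a nitrogen. N5-N3 rises to a triple bond, and N5 and N3 leave as dinitrogen, `N#N`, a separate molecule. The other product is `[F:2][C:9]COC(F)(F)F`, where C9 now has two bonds, one to F2 and one to the methylene carbon.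

Both barriers are electronic energies in the gas phase, counted from the reactant at its lowest located minimum, on geometries from B3LYP-D3(BJ)/def2-SVP. At M06-2X/def2-TZVP this step's barrier is 36.0 kcal/mol, at ωB97M-V/def2-TZVP 33.6 kcal/mol: a move by -2.4 kcal/mol. In its class the 106 steps computed alike have a median move of -2.1 kcal/mol; the middle eight tenths reach from -2.4 kcal/mol to -1.8 kcal/mol: this step lies at the lower edge of that span. Take the barrier at M06-2X/def2-TZVP of a next step computed alike and add the median of its class; the barrier at ωB97M-V/def2-TZVP should lie within 0.3 kcal/mol of that: no fewer than eight of ten counted steps lay within the allowance. Left as they are, this step's two barriers are 2.4 kcal/mol apart; counting the median in, the sum is 33.9 kcal/mol, the distance 0.3 kcal/mol: within the allowance. The 106 steps counted include this step.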